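Begin at the reactant end of the path, before any bond has started to change. Written out with its labels, the step is `CC/[CH:6]=[N+:2](/C)[O-:1].COC(=O)[C:3]#[C:5]C(F)(F)F>>CC[C@@H:6]1[N:2](C)[O:1][C:3](C(=O)OC)=[C:5]1C(F)(F)F`. The step drawn here, read from left to right, is a 1,3-dipolar cycloaddition of a nitrone to an alkyne.

What do you have in front of you? Two separate molecules. The nitrone is `CC/[CH:6]=[N+:2](/C)[O-:1]`. Read it atom by atom. C6 carries one hydrogen and an ethyl group, and a double bond joins it to N2. N2 carries a methyl group and the formal positive charge. O1 is bonded to N2 alone and carries the formal negative charge.

The alkyne is `COC(=O)[C:3]#[C:5]C(F)(F)F`. Its two reacting atoms are C3 and C5, joined by a triple bond. What do they bear? C3 bears the methyl ester group, attached through its carbonyl carbon, and C5 bears the trifluoromethyl group. Neither of these two carbons carries a hydrogen.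

Now turn to the other end of the path, the product `CC[C@@H:6]1[N:2](C)[O:1][C:3](C(=O)OC)=[C:5]1C(F)(F)F`. Which atoms have met? C6 is bonded to C5, and O1 is bonded to C3. Two new bonds form, then: C6-C5 and O1-C3. No bond breaks outright.

What happens to the bonds that were already there? C6-N2 drops to a single bond, and C5-C3 drops to a double bond. N2 keeps its methyl group and stays bonded to O1, and O1 has two neighbours, N2 and C3. In the product as drawn, N2 and O1 carry no formal charge.

Where do the groups end up? C6 keeps its hydrogen and its ethyl group, and with N2 and C5 that gives it four different neighbours; the product is drawn with one configuration at this centre. C3 keeps the ester group and stands next to O1. C5 keeps the trifluoromethyl group and stands next to C6. Walk round the product: C6, N2, O1, C3, C5 and back to C6, a closed ring with its double bond between C3 and C5.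

At the saddle point, the reacting atoms form a ring of five atoms: C6, N2, O1, C3 and C5.

Counted from the complex of the two partners, the energies are electronic, at B3LYP-D3(BJ)/def2-SVP in the gas phase; how far a bond has come is measured by the share made of its change in Wiberg bond order from end to end of the path. 11.4 kcal/mol is the barrier, -43.3 kcal/mol the reaction energy. The saddle point in numbers: C6-C5 2.12 Å (bond order 0.36) and O1-C3 2.22 Å (bond order 0.26). 30%: so far, on the mean, the two forming bonds have come at the saddle point; over 223 steps of the class, computed alike, the median is 31%, and the middle eight tenths run from 28% to 33%: this step lies inside that span. Of these steps the half with a reaction energy of -43.3 kcal/mol or under has its saddle points at a median of 29%, the other half at 32%: in this class the bonds have come less far at the saddle points of the more downhill steps; this step is of the more downhill half. Beside two other classes computed alike, from the most downhill on, each with its median reaction energy and the median of how far the bonds have come at its saddle points: this step's own class, 223 steps: -43.3 kcal/mol, 31%; 37 steps of the kind a transfer of two hydrogens from formic acid to an imine, drawn as one step: -17.3 kcal/mol, 50%; 382 steps of the kind an azide-tetrazole ring closure: +0.9 kcal/mol, 36%. On a next step of this step's class allow for 3 points to either side of the class's median: eight of ten or more of its steps lie within that; less far the more downhill that next step is. At the more reliable ωB97M-V/def2-TZVP the median reaction energy for the azide-tetrazole ring closure would be about -5 kcal/mol in place of +0.9 kcal/mol, so over half of the steps counted for it are downhill, not uphill.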